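Begin at the reactant end of the path, before any bond has started to change. Two molecules lie on the page, and every heavy atom that will react is labelled: `[BH3-:8][NH3+:6].CC(C)(F)[CH:1]=[O:7]>>[BH2:8][NH2:6].CC(C)(F)[CH2:1][OH:7]`. As drawn, from left to right, this step is a transfer of two hydrogens from an amine borane to a carbonyl group.

Take the amine borane `[BH3-:8][NH3+:6]` as drawn. It has one boron atom, B8, joined to one nitrogen atom, N6. The boron bears three hydrogens and a formal negative charge, and the nitrogen bears three hydrogens and a formal positive charge. Of these six hydrogens, two will move, each named after the atom it starts on: H8 on B8 and H6 on N6. The other four stay where they are, two on each atom.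

Now the partner, `CC(C)(F)[CH:1]=[O:7]`, which is an aldehyde. Its carbonyl carbon, C1, is double-bonded to O7 and bears one hydrogen of its own. The neighbour of C1 is a carbon with no hydrogen on it: that carbon bears a fluorine atom and two methyl groups. O7 has no other substituent.

Reading across the arrow, two bonds break. B8-H8 breaks, taking H8 off the boron, and H6-N6 breaks, taking H6 off the nitrogen. Two bonds form. H8-C1 puts the hydrogen from boron on the carbonyl carbon, and H6-O7 puts the hydrogen from nitrogen on the carbonyl oxygen. C1-O7 drops to a single bond.

At the product end, the organic molecule is the alcohol `CC(C)(F)[CH2:1][OH:7]`. C1 now bears two hydrogens, its own and the former H8, and O7 bears the former H6. The other product is `[BH2:8][NH2:6]`, with two hydrogens on boron and two on nitrogen. It is drawn with a single bond between B8 and N6, as the amine borane is, and with the two formal charges gone. The fluorine atom and both methyl groups stand on the same carbon at both ends, right next to C1.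

A bond's progress is the share made of its change in Wiberg bond order from end to end of the path; the energies, electronic, in the gas phase, at B3LYP-D3(BJ)/def2-SVP, count from the complex of the two partners. The barrier comes to 7.3 kcal/mol, the reaction energy to -19.0 kcal/mol. The saddle point has H6-O7 at 1.41 Å (bond order 0.26), H8-C1 at 1.43 Å (bond order 0.38), H6-N6 at 1.12 Å (bond order 0.64) and B8-H8 at 1.35 Å (bond order 0.55). On the mean the four forming and breaking bonds have come 33% of their way at the saddle point; the 235 steps of its class computed alike show a median of 38%, eight of ten between 34% and 40%: this step lies at the lower edge of that span, within a point of its end. These steps split at their median reaction energy, -17.5 kcal/mol: the more downhill half has its saddle points at a median of 36%, the other half at 39%: in this class the bonds have come less far at the saddle points of the more downhill steps; this step is of the more downhill half. Beside two other classes computed alike, from the most downhill on, each with its median reaction energy and the median of how far the bonds have come at its saddle points: a 1,3-dipolar cycloaddition of a sulfine (a thiocarbonyl oxide) to an alkyne, 695 steps: -56.6 kcal/mol, 30%; this step's class, 235 steps: -17.5 kcal/mol, 38%; a retro-hetero-Diels-Alder loss of carbon dioxide from a 3,6-dihydro-2-pyranone to a diene, 494 steps: -0.4 kcal/mol, 53%. Within 4 points of the median of this step's class: there lie eight of ten or more of its steps, and so much a next step of the class has to allow for; less far the more downhill that next step is. At the more reliable ωB97M-V/def2-TZVP the median reaction energy for the 1,3-dipolar cycloaddition of a sulfine to an alkyne would be about -49 kcal/mol in place of -56.6 kcal/mol.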